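`C[C:9](=[O:7])[CH:8]=[C:10]=[O:2].C1CC[C:3](=[O:1])C1`

Both reactions join a ketene that carries an acyl group on C8 to cyclopentanone, `O=C1CCCC1`. In the methyl member the ketene is `C[C:9](=[O:7])[CH:8]=[C:10]=[O:2]`, and in the trifluoromethyl member it is `[O:2]=[C:10]=[CH:8][C:9](=[O:7])C(F)(F)F`; the varied group sits on C9, the carbonyl carbon of the acyl group. The reaction of the methyl member as drawn, with labels on the reacting atoms, is `C[C:9](=[O:7])[CH:8]=[C:10]=[O:2].C1CC[C:3](=[O:1])C1>>C[C:9]1=[CH:8][C:10](=[O:2])[O:1][C:3]2(CCCC2)[O:7]1`. Two bonds form, O7-C3 and C10-O1. As drawn, C9-C8 rises to a double bond, while O7-C9, C8-C10 and C3-O1 each drop to a single bond. C9 forms no new bond, but it stands next to O7, which bonds to C3, and two bonds away from C10, which bonds to O1. Each drawn product has a six-membered ring, and one of its carbons is also a member of the five-membered ring of the ketone.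

From the structures, the ketone oxygen O1 would be expected to attack the ketene carbon C10, and that approach should set the height of the barrier. A methyl group on C9 should make C10 a little less electrophilic. A trifluoromethyl group would withdraw density through C9 and make C10 a more electron-poor target. The forecaster reasoned that the reduced donor ability of O7 would count for less, since O7-C3 was expected to form later. The forecaster concluded that the trifluoromethyl member would have the lower barrier, and it guessed a figure for the gap between the two.

Unless something else is named, an energy here is an electronic energy at ωB97M-V/def2-TZVP on geometries from B3LYP-D3(BJ)/def2-SVP in the gas phase, and a barrier is counted from the separated molecules. The blind forecast that the trifluoromethyl member would have the lower barrier holds: the barrier in electronic energy above the separated molecules at ωB97M-V/def2-TZVP//B3LYP-D3(BJ)/def2-SVP in the gas phase for the methyl member, 1.7 kcal/mol, is higher than that for the trifluoromethyl member, -1.2 kcal/mol. On the size of the difference, the blind forecast of 3.0 kcal/mol for the gap by which the trifluoromethyl member would lie below the other, both barriers taken in electronic energy above the separated molecules at ωB97M-V/def2-TZVP//B3LYP-D3(BJ)/def2-SVP in the gas phase, came out 0.1 kcal/mol too large, which counts as a hit. In the calculation, the barrier in electronic energy above the separated molecules at ωB97M-V/def2-TZVP//B3LYP-D3(BJ)/def2-SVP in the gas phase of the trifluoromethyl member lies 2.9 kcal/mol below that of the methyl member.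

The two transition states come next, bond by bond. The bond orders are of Wiberg's kind, in the IAO basis and the charges are IAO charges, at B3LYP-D3(BJ)/def2-SVP. The transition state is early in both members. The varied group stands next to O7, and the bond to ask about is O7-C3, with C10-O1 as its counterpart. At the transition state of the methyl member, O7-C3 is less advanced than C10-O1, and at the transition state of the trifluoromethyl member, C10-O1 is further along than O7-C3. How evenly the two new bonds form is caught by one number: the synchronicity at the transition state of the trifluoromethyl member, 0.38, is smaller than that at the transition state of the methyl member, 0.55. The two members are about the same in the mean share of their change in bond order that the two forming bonds have made, the charge on O7, the charge on C10 and the charge on C3, all at the transition state. At the ketone oxygen the calculation has -0.36 e on O1 at the transition state of the methyl member and -0.34 e on O1 at the transition state of the trifluoromethyl member.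

The step ends at the spiro products `CC1=CC(=O)OC2(CCCC2)O1` and `O=C1C=C(C(F)(F)F)OC2(CCCC2)O1`. For these two, the reaction energy in electronic energy between the separate, relaxed molecules of the two sides at ωB97M-V/def2-TZVP//B3LYP-D3(BJ)/def2-SVP in the gas phase for the methyl member, -28.2 kcal/mol, and that for the trifluoromethyl member, -28.0 kcal/mol, are about the same. With the energies of the geometry optimisation, the barrier in electronic energy above the separated molecules at B3LYP-D3(BJ)/def2-SVP in the gas phase for the trifluoromethyl member, -6.9 kcal/mol, is lower than that for the methyl member, -4.2 kcal/mol.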